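Start with the groups around the reacting atoms in this reaction: `COC(=O)[C:5](C)=[N+:8]=[N-:3].[CH:9]#[CH:6]>>COC(=O)[C@:5]1(C)[N:8]=[N:3][CH:6]=[CH:9]1`. The step drawn here, read from left to right, is a 1,3-dipolar cycloaddition of a diazo compound to an alkyne.

What sits on C5? You find a methyl group and an ester group, with the carbonyl carbon of the ester bonded directly to C5. Its remaining neighbour is N8, joined to it by a double bond. N8 carries the formal plus charge. N3, at the end of the chain, carries the formal minus charge, and a double bond joins it to N8. So the diazo compound brings a chain of three atoms: C5, N8 and N3.

What about the other molecule? C9 and C6 are joined by a triple bond, and each bears one hydrogen and no other group.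

Which atoms meet? Follow the labels and you see that the two ends of the chain each take up one carbon of the alkyne: C5 meets C9, and N3 meets C6. Two bonds form, C5-C9 and N3-C6. C5-N8 drops to a single bond, and C9-C6 drops to a double bond. At the saddle point the reacting atoms form a ring of five atoms.

What is new in the product? It contains a ring of five atoms, closed by those two new bonds. C5 now bears the methyl group, the ester group, N8 and C9, and it is drawn as a stereocentre. N8 and N3 carry no formal charge, and C9 and C6 each still bear their hydrogen.

Barriers from the separated molecules, in electronic energy, in the gas phase, on geometries optimised at B3LYP-D3(BJ)/def2-SVP. This step's barrier is 13.3 kcal/mol at B3LYP-D3(BJ)/def2-SVP and 16.8 kcal/mol at ωB97M-V/def2-TZVP: it moves by +3.5 kcal/mol. That move has a median of +3.7 kcal/mol in its class (226 steps computed alike) and runs from +2.8 kcal/mol to +6.4 kcal/mol in eight of ten: this step lies inside that span. For a next step of this class computed alike: add the class's median to the barrier at B3LYP-D3(BJ)/def2-SVP and allow for 2.7 kcal/mol: so near the sum came to the barrier at ωB97M-V/def2-TZVP in eight of ten or more of these steps. For this step the sum is 17.0 kcal/mol and the barrier at ωB97M-V/def2-TZVP 16.8 kcal/mol: 0.2 kcal/mol apart, within the allowance.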